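`COC(OC)[C:9](=[C:3]=[O:5])[C:4](C)=[O:1].[CH2:6]=[O:2]>>COC(OC)[C:9]1=[C:4](C)[O:1][CH2:6][O:2][C:3]1=[O:5]`

`COC(OC)[C:9](=[C:3]=[O:5])[C:4](C)=[O:1].FC(F)(F)[CH:6]=[O:2]>>COC(OC)[C:9]1=[C:4](C)[O:1][C@@H:6](C(F)(F)F)[O:2][C:3]1=[O:5]`

One class holds both reactions shown: taken from left to right as drawn, either one is a [4+2] cycloaddition of an alpha-oxoketene with a carbonyl compound to a 1,3-dioxin-4-one.

The hydrogen member and the trifluoromethyl member have the same alpha-oxoketene on the left-hand side, `COC(OC)[C:9](=[C:3]=[O:5])[C:4](C)=[O:1]`. Its carbon C9 carries the dimethoxymethyl group, the ketene carbon C3 with its oxygen O5, and the acetyl carbon C4 with its oxygen O1. Beside it stands the carbonyl partner, with carbon C6 and oxygen O2. In the hydrogen member, C6 carries two hydrogens; in the trifluoromethyl member, it carries one hydrogen and the trifluoromethyl group.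

The right-hand side of each reaction is a single molecule, built on a six-membered ring that runs C9, C4, O1, C6, O2, C3 and back to C9. Two bonds form to close this ring: O1-C6 and C3-O2. O1-C4, C9-C3 and C6-O2 each drop to a single bond, and C4-C9 rises to a double bond.

The one group changed from one member to the other is the trifluoromethyl group, which stands in the place of a hydrogen of the hydrogen member. On the left-hand side, it sits on the carbonyl carbon C6, an atom whose bonds change. On the right-hand side, it sits on that same atom, now the ring carbon between O1 and O2. It is bonded directly to C6, and O1 and O2 are next to it, one atom along. C3, C4 and C9 lie further off. In the trifluoromethyl member, C6 of the right-hand side is drawn as a stereocentre.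

The four reaction energies are electronic energies, computed at B3LYP-D3(BJ)/def2-SVP; one definition serves both members: right-hand side less left-hand side, taken between the separate, relaxed molecules of the two sides; two reaction energies within 1.0 kcal/mol of each other are too close to call; otherwise the more negative one is named as the lower; the same structures, those optimised in the gas phase, are used in both media.

The reaction energies in the gas phase are -36.7 kcal/mol (the hydrogen member) and -36.0 kcal/mol (the trifluoromethyl member); neither is named as the lower, since 0.7 kcal/mol is too close to call.

The hydrogen member's reaction energy in a conductor-like polarizable continuum model of acetonitrile amounts to -35.1 kcal/mol, the trifluoromethyl member's to -34.0 kcal/mol, so that the hydrogen member lies 1.1 kcal/mol lower.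

On paper, the trifluoromethyl member's reaction forwards and the hydrogen member's backwards add up to an exchange, whose energy is the trifluoromethyl member's reaction energy less the hydrogen member's.

The hydrogen member's reaction energy shifts by +1.6 kcal/mol between the gas phase and the conductor-like model of acetonitrile; the trifluoromethyl member's shifts by +2.0 kcal/mol; the difference reads +0.7 kcal/mol in the gas phase and +1.1 kcal/mol in the conductor-like model of acetonitrile and so changes by 0.4 kcal/mol.

For this class the count runs over 824 pairs, which draw on 468 reactions: this change of medium shifts a reaction energy by 1.7 kcal/mol and the difference within a pair by 0.5 kcal/mol, median sizes; in eight pairs out of ten the difference changes by at most 1.1 kcal/mol; ranking is possible in the gas phase for 551 pairs: in the conductor-like model of acetonitrile the ranking comes out the same in 502, opposite in 1, too close to call in 48; the pairs counted for the class include this pair.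

Looking ahead to the next pair of this class, the difference in the gas phase serves as the estimate in the conductor-like model of acetonitrile, to within 1.1 kcal/mol eight times out of ten; the lower member stays the lower in 502 of 551 pairs that can be ranked; one reaction energy alone shifts by 1.7 kcal/mol in the median, at least double the 0.5 kcal/mol of a difference; agreement between the two settings is counted; the accuracy of the continuum model is a separate matter.

This pair's own difference changes by 0.4 kcal/mol between the two settings, within the rule's 1.1 kcal/mol; and a ranking is possible in the conductor-like model of acetonitrile (the hydrogen member lower) but not in the gas phase.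

How often such an estimate holds was counted on some computed cases of the class; for further cases it may hold less often.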